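The forecaster could see the structures and the bonds that change, but it could see no number of the calculation. It could not see a length, a charge or an energy of the transition state, and it could not see how the path runs between the two ends. The step is drawn as `CC(=O)[N-:9]/[N+:2](C)=[N:5]/C(F)F.CC(=O)[C:8]#[CH:1]>>CC(=O)[N:9]1[N:2](C)[N:5](C(F)F)[CH:1]=[C:8]1C(C)=O`. The step drawn here, read from left to right, is a 1,3-dipolar cycloaddition of an azimine to an alkyne. Partner A is `CC(=O)[N-:9]/[N+:2](C)=[N:5]/C(F)F`, which bears N2, N5 and N9, and partner B is `[CH:1]#[C:8]C(C)=O`, which bears C1 and C8.

Partner A is a chain of three nitrogen atoms. N9 stands at one end, with an acetyl group and the formal negative charge. N2 stands in the middle, with a methyl group and the formal positive charge, and N5 stands at the other end, with the difluoromethyl group. Partner B is a terminal alkyne: C1 carries the hydrogen, and C8 carries an acetyl group. Two bonds form, N5-C1 and N9-C8, and they join the ends of the nitrogen chain to the two carbons of the triple bond. The product is drawn as `CC(=O)[C:8]1=[CH:1][N:5](C(F)F)[N:2](C)[N:9]1C(C)=O`, a five-membered ring of N9, N2, N5, C1 and C8. In that ring N5-N2 drops to a single bond, and C1-C8 drops from a triple to a double bond. Each of the two former alkyne carbons keeps its substituent, and N2 keeps its methyl group.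

The forecaster reasoned that the acetyl group on C8 would polarise and activate the triple bond, and it inferred a barrier from the frontier orbital gap that should result. It expected C1 to be the more electrophilic and the more accessible end of the alkyne, so N5-C1 should be the more advanced of the two forming bonds. It reasoned that N9-C8 should trail, since that bond would join two substituted atoms each carrying an acetyl group. Both forming bonds would still stand beyond typical single-bond distances, and the forecaster judged each distance on that footing. The forecaster expected a strongly exothermic step, and it judged that the transition state should be central.

The geometry comes next. The reacting atoms form a ring of five atoms at the saddle point, which carries a single imaginary frequency of 356i cm-1. N5-C1 makes up 50% of the stretching of the two forming bonds in the imaginary mode, and N9-C8 makes up 50% of the stretching of the two forming bonds in the imaginary mode. The path ends with an N5-C1 distance of 1.42 Å at the product end of the path and an N9-C8 distance of 1.43 Å. At the saddle point the optimised structure has an N5-C1 distance of 2.07 Å at the transition state. The forecast of 2.20 Å for N5-C1 is 0.13 Å longer than the calculated value and counts as a hit. The second forming bond stands at an N9-C8 distance of 2.27 Å. The forecast of 2.35 Å for N9-C8 is 0.08 Å longer than the calculated value and counts as a hit.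

How far have the bonds come at that point? The charges are IAO charges and the bond orders are of Wiberg's kind, in the IAO basis, at B3LYP-D3(BJ)/def2-SVP. The saddle point has N5-C1 with a bond order of 0.36 at the transition state and N9-C8 with a bond order of 0.26. Among the bonds already present in the partners, the calculation shows N5-N2 with a bond order of 1.26, N9-N2 with a bond order of 1.35 and C1-C8 with a bond order of 2.45. Measured along the whole path, N5-C1 has made 34% of its change in bond order, and N9-C8 has made 25% of its change in bond order. On average the two forming bonds stand at 30% of their change in bond order. The structure has a synchronicity of 0.85 at the transition state. The blind forecast that the transition state would be central does not hold: the transition state is early. Along the path the bonds change in one stage. Between the two partners, partner A has given up 0.04 e of charge at the transition state, and partner B has taken up 0.04 e of charge at the transition state.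

The energies remain. Energies are given in electronic energy at ωB97M-V/def2-TZVP//B3LYP-D3(BJ)/def2-SVP in the gas phase, unless something else is named, and a barrier is counted from the separated molecules. The step as a whole comes with a reaction energy of -69.4 kcal/mol in electronic energy between the separate, relaxed molecules of the two sides at ωB97M-V/def2-TZVP//B3LYP-D3(BJ)/def2-SVP in the gas phase. The climb to the saddle point can be taken apart into the cost of bending each partner into its shape there and the interaction of the two bent partners. The 12.7 kcal/mol of electronic energy to distort partner A, the 9.0 kcal/mol of electronic energy to distort partner B and the electronic interaction energy of -18.5 kcal/mol between them add up to the barrier of 3.2 kcal/mol in electronic energy above the separated molecules at B3LYP-D3(BJ)/def2-SVP in the gas phase. For the climb itself, the calculation arrives at a barrier in electronic energy above the separated molecules at ωB97M-V/def2-TZVP//B3LYP-D3(BJ)/def2-SVP in the gas phase that comes to 9.8 kcal/mol. The blind forecast of 15.0 kcal/mol for the barrier in electronic energy above the separated molecules at ωB97M-V/def2-TZVP//B3LYP-D3(BJ)/def2-SVP in the gas phase lies 5.2 kcal/mol over the calculated value.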